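`CC[N+:2](=[CH2:6])[O-:3].N#CC[CH:1]=[CH2:7]`

Both reactions share the partner `[CH2:7]=[CH:1]CC#N`, in which C1 carries the cyanomethyl group and C7 is the methylene end of the double bond. Both also share a three-atom unit, C6, N2 and O3, with a double bond between C6 and N2 and a negative formal charge on O3. In each reaction C6-C1 and O3-C7 form, while C6-N2 and C1-C7 each drop to a single bond. The product ring runs N2, C6, C1, C7, O3 and back to N2. At the exo transition state of each member the reacting atoms form a ring of five atoms.

One thing is changed: the group on N2, ethyl in `[CH2:6]=[N+:2]([O-:3])CC` and allyl in `C=CC[N+:2](=[CH2:6])[O-:3]`. It stands on a reacting atom that gains no new bond, and that atom is joined directly to C6 and to O3, the two atoms of the unit that do gain one. What does a change in this position do to the barrier? Does it reach one new bond and leave the other alone? Where does the step end in each member?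

For the energies, the level is ωB97M-V/def2-TZVP//B3LYP-D3(BJ)/def2-SVP in the gas phase and the energies are given in electronic energy, unless something else is named; a barrier is counted from the separated molecules. On the first question, going from the ethyl member to the allyl member lowers the barrier in electronic energy above the separated molecules at ωB97M-V/def2-TZVP//B3LYP-D3(BJ)/def2-SVP in the gas phase by 1.3 kcal/mol, from 13.1 kcal/mol to 11.8 kcal/mol.

Now the transition states, for which by bond order is meant the Wiberg bond order in the IAO basis, at B3LYP-D3(BJ)/def2-SVP. C6 and O3 each stand one bond from N2, and the two new bonds are taken as a pair. Which of them has come further in the ethyl member? At the transition state of the ethyl member, C6-C1 and O3-C7 are about equally far along. With the allyl group on N2, C6-C1 and O3-C7 are about equally far along at the transition state of the allyl member. Set side by side, the two members are about the same in the C6-C1 distance, the O3-C7 distance, the share of its change in bond order that C6-C1 has made and the share of its change in bond order that O3-C7 has made, all at the transition state. And the position of the saddle point on the path? In the calculation, the transition state is early in both members.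

The step ends in the ring of `CCN1C[C@@H](CC#N)CO1` or of `C=CCN1C[C@@H](CC#N)CO1`. The ethyl member arrives at a reaction energy of -33.7 kcal/mol in electronic energy between the separate, relaxed molecules of the two sides at ωB97M-V/def2-TZVP//B3LYP-D3(BJ)/def2-SVP in the gas phase for the ethyl member. The allyl member comes to a reaction energy of -34.7 kcal/mol in electronic energy between the separate, relaxed molecules of the two sides at ωB97M-V/def2-TZVP//B3LYP-D3(BJ)/def2-SVP in the gas phase for the allyl member.

With the energies taken from the geometry calculation itself, the barrier in electronic energy above the separated molecules at B3LYP-D3(BJ)/def2-SVP in the gas phase for the ethyl member, 8.3 kcal/mol, is higher than that for the allyl member, 6.9 kcal/mol.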